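`C=C(N)/[N:8]=[CH:3]\[C:2](N)=O`

An amide carbonyl carbon, C2, stands next to the imine carbon C3 in the reaction as drawn, `C=C(N)/[N:8]=[CH:3]\[C:2](N)=O>>[H]/[C-:3]=[N+:8](/C(=C)N)[C:2](N)=O`. Sorted by what happens to the bonds, this step stands with steps that start from one molecule, from two public data sets, recomputed alike, in which likewise a carbon-nitrogen bond forms and a carbon-carbon bond breaks. The sorting looks at the changing bonds and at which of them share an atom, at nothing beyond in the molecule; the members hold up to 10 non-hydrogen atoms. The reactant, `C=C(N)/[N:8]=[CH:3]\[C:2](N)=O`, is a neutral open chain. Its imine carbon C3 bears one hydrogen and the amide group, whose carbon C2 carries a doubly bonded oxygen and an amino group. The imine nitrogen N8 is doubly bonded to C3 and singly bonded to a vinyl carbon, which itself carries an amino group and a terminal methylene group. C3 is the common neighbour of C2 and N8, so the bond that forms joins two atoms separated by one atom in the reactant. The two changing bonds share the atom C2: C2-C3 breaks and C2-N8 forms in the same step, and the amide group passes from carbon to nitrogen. In the product, `[H]/[C-:3]=[N+:8](/C(=C)N)[C:2](N)=O`, N8 bears three carbon substituents, namely C3, C2 and the vinyl carbon, together with a formal positive charge. C3 now bears its hydrogen, the double bond to N8 and a formal negative charge.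

Both barriers are electronic energies in the gas phase, counted from the minimum at the reactant end of the path, on geometries from B3LYP-D3(BJ)/def2-SVP. Between B3LYP/def2-SVP and B3LYP-D3(BJ)/def2-SVP this step's barrier moves by -0.9 kcal/mol: from 93.5 kcal/mol to 92.6 kcal/mol. Eight of ten of the 297 steps of its class computed alike show a move between -1.0 kcal/mol and +0.4 kcal/mol, with a median of -0.3 kcal/mol: this step lies inside that span. In the median the class hardly moves, by -0.3 kcal/mol: what matters is the allowance; what carries over to a next step computed alike is the barrier at B3LYP/def2-SVP plus the class's median, with an allowance of 0.7 kcal/mol, as an estimate of the barrier at B3LYP-D3(BJ)/def2-SVP: of the steps counted, eight of ten or more bear that out. 0.9 kcal/mol is this step's miss with nothing added, 0.6 kcal/mol its miss with the median added (93.5 kcal/mol gives 93.2 kcal/mol, against 92.6 kcal/mol at B3LYP-D3(BJ)/def2-SVP); the second is within the allowance. This step is one of the 297 steps counted.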